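Student: When people quote the barrier of one step, which number do they mean?

Tutor: There are several numbers, all correct, so let us take one step and go through them. Start with the drawing: `CCC[C-:2]([N+:4]#[C:1]C)[CH:7]=[C:5](C)[CH3:3]>>CCC[C:2](/[N:4]=[CH:1]/C)=[CH:7]/[C:5](C)=[CH2:3]`. On the left, C1 carries a methyl group and is triply bonded to N4, which has the formal positive charge. C2 has the formal negative charge, and it bears a propyl chain and the vinyl carbon C7. C7 is joined to C5. C5 holds two methyl groups; one of them is C3, and C3 carries H3. On the right, the former H3 stands on C1: the H3-C1 bond forms and the H3-C3 bond breaks. C3-C5 rises to a double bond, C7-C2 rises to a double bond, C5-C7 drops to a single bond, and C1-N4 drops to a double bond. As drawn, from left to right, this step is a [1,6] shift of hydrogen from a methyl group, cis to the dipole on the far carbon of the vinyl group, to the nitrile carbon of a C-vinyl nitrile ylide, giving a 2-azatriene.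

How high is the saddle point between these two structures? How does that height move from one kind of energy to the next? From which point is it counted? And where does the step end?

Each number needs its terms: what follows is electronic energy at ωB97M-V/def2-TZVP on geometries from B3LYP-D3(BJ)/def2-SVP in the gas phase, with each barrier counted from the reactant at its lowest located minimum, wherever nothing else is named. Bare electronic energy is the starting rung, and there the reactant faces a barrier of 14.6 kcal/mol above the reactant at its lowest located minimum, in electronic energy at ωB97M-V/def2-TZVP//B3LYP-D3(BJ)/def2-SVP in the gas phase. Zero-point energy is the vibrational energy a molecule keeps even in its lowest vibrational state. With that term in the count, the step has a barrier of 12.1 kcal/mol above the reactant at its lowest located minimum, in electronic energy with zero-point energy at ωB97M-V/def2-TZVP//B3LYP-D3(BJ)/def2-SVP in the gas phase. Enthalpy comes next, with a barrier of 11.3 kcal/mol above the reactant at its lowest located minimum, in enthalpy at ωB97M-V/def2-TZVP//B3LYP-D3(BJ)/def2-SVP in the gas phase. The next rung is free energy, where the harmonic treatment gives a barrier of 13.2 kcal/mol above the reactant at its lowest located minimum, in free energy (harmonic, 1 atm) at ωB97M-V/def2-TZVP//B3LYP-D3(BJ)/def2-SVP in the gas phase. Turning to the treatment of low modes, we reach a barrier of 12.9 kcal/mol above the reactant at its lowest located minimum, in free energy (low modes after Grimme, 1 atm) at ωB97M-V/def2-TZVP//B3LYP-D3(BJ)/def2-SVP in the gas phase. The other standard state then brings a barrier of 12.9 kcal/mol above the reactant at its lowest located minimum, in free energy (low modes after Grimme, 1 M) at ωB97M-V/def2-TZVP//B3LYP-D3(BJ)/def2-SVP in the gas phase. Its harmonic counterpart stands at a barrier of 13.2 kcal/mol above the reactant at its lowest located minimum, in free energy (harmonic, 1 M) at ωB97M-V/def2-TZVP//B3LYP-D3(BJ)/def2-SVP in the gas phase.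

Now the starting point of the count. So far the zero has been the reactant at its lowest located minimum. The minimum at the reactant end of the path is a starting point of its own, and from there the step has a barrier of 14.6 kcal/mol above the minimum at the reactant end of the path, in electronic energy at ωB97M-V/def2-TZVP//B3LYP-D3(BJ)/def2-SVP in the gas phase.

That leaves the far end of the path. The reaction shows a -22.2 kcal/mol reaction energy between the minima at the two ends of the path, in electronic energy at ωB97M-V/def2-TZVP//B3LYP-D3(BJ)/def2-SVP in the gas phase. The path also shows a -16.9 kcal/mol reaction energy between the minima at the two ends of the path, in electronic energy at B3LYP-D3(BJ)/def2-SVP in the gas phase.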